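The bonds to make and break in `N#Cc1c[cH:2][cH:9][cH:1][c:10]1[O:5][CH2:7][CH:3]=[CH2:11]>>N#CC1=C[CH:2]=[CH:9][C@@H:1]([CH2:11][CH:3]=[CH2:7])[C:10]1=[O:5]`: C1-C11 has to form and O5-C7 has to break. Those two are the only bonds drawn as made or lost; the other changes are bonds changing order.

Start by reading the reactant, `[CH2:11]=[CH:3][CH2:7][O:5][c:10]1[cH:1][cH:9][cH:2]cc1C#N`. A six-membered carbon ring carries an allyl ether on C10 and a cyano group on the neighbouring carbon. O5 links C10 to the chain, which runs C7, C3, C11, with the double bond between C3 and C11. C10 has two ring neighbours: one carries the cyano group, the other is C1, which bears a hydrogen. Going from C1 through C10, O5, C7 and C3 to C11 gives a chain of six atoms, so C1-C11 joins its two ends.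

Now the product, `[CH2:7]=[CH:3][CH2:11][C@@H:1]1[CH:9]=[CH:2]C=C(C#N)[C:10]1=[O:5]`. The chain hangs from C1 through C11, the end that was unattached in the reactant, and its double bond stands between C7 and C3. So the chain has swapped ends. O5 has left the chain and stays on C10 as a ketone oxygen: C10-O5 rises to a double bond. C7-C3 rises to a double bond and C3-C11 drops to a single bond. In the ring, C1-C10 and C1-C9 each drop to a single bond, and C9-C2 rises to a double bond. C1 carries four single bonds in the product, to hydrogen, C11, C9 and C10, and it is a stereocentre as drawn. The hydrogen stays on C1 in this step.

At the saddle point six of the eight labelled atoms form a ring, C1, C10, O5, C7, C3 and C11, in a boat shape. The changes at C1-C9 and C9-C2 lie outside that ring.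

Next question: how high is this saddle point?

Each number in a solvent rests on single points at the gas-phase geometries, in electronic energy at B3LYP-D3(BJ)/def2-SVP, and is set against the gas phase; the barrier is counted from the minimum at the reactant end of the path; up to 0.5 kcal/mol counts as about the same.

The calculation finds a barrier of 36.5 kcal/mol in the gas phase for this step.

With the conductor-like model, acetonitrile lowers the barrier by 2.9 kcal/mol; toluene lowers it by 1.5 kcal/mol.

With SMD, acetonitrile lowers the barrier by 2.5 kcal/mol; toluene lowers it by 1.1 kcal/mol.

The conductor-like model and SMD lie within 0.5 kcal/mol of each other in the barrier, for each solvent.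

The charges are IAO charges.

The labelled atoms are the ring carbons C1, C2, C9 and C10, the ether oxygen O5 and the chain carbons C7, C3 and C11; at them C1-C11 forms, O5-C7 breaks, C10-O5, C7-C3 and C9-C2 each rise to a double bond, and C1-C10, C3-C11 and C1-C9 each drop to a single bond.

The labelled atoms bear 0.21 e more charge, whatever its sign, at the transition state than at the reactant end of the path.

Take 100 steps computed alike whose labelled atoms bear over 0.10 e more charge, signs aside, at the transition state: acetonitrile in the conductor-like model lowers the barrier in 64 of them, leaves it about the same in 20 and raises it in 16; this step is among the 64 with the lower barrier; in SMD acetonitrile lowers this step's barrier.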